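`[H]/[N:7]=[CH:2]\C.C[C:3](=[CH:4]O)[CH3:8]`

Two bonds have to be made and one broken. C4-C2 forms between the two molecules, H8-N7 forms as the hydrogen arrives at nitrogen, and C8-H8 breaks at the methyl group that gives the hydrogen up. The partners are the imine `[H]/N=C\C`, written with labels as `[H]/[N:7]=[CH:2]\C`, and the enol `CC(C)=CO`, written as `C[C:3](=[CH:4]O)[CH3:8]`. In the enol, C3 carries the methyl carbon C8 and is doubly bonded to C4, the carbon that bears the hydroxyl group. In the product `C[C:3]([CH:4](O)[CH:2](C)[NH2:7])=[CH2:8]` the drawn double bonds have moved: C3-C4 drops to a single bond, C8-C3 rises to a double bond, and C2-N7 drops to a single bond. The result is an amino alcohol with a methylene end at C8. At the saddle point the reacting atoms form a ring of six atoms, running through C2, C4, C3, C8, H8 and N7.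

The saddle point and the minima on both sides of it were optimised at B3LYP-D3(BJ)/def2-SVP in the gas phase; each further level enters as a single point on those structures. What remains open is how high the barrier is, and by how much its value depends on the level at which it is evaluated. On conventions: unless something else is named, an energy here is an electronic energy at B3LYP-D3(BJ)/def2-SVP in the gas phase, and a barrier is counted from the separated molecules.

The shifts are taken up ahead of the absolute values. Within the level of the geometry itself there is a separable contribution: at B3LYP-D3(BJ)/def2-SVP, in electronic energy, the D3(BJ) dispersion term lowers the barrier, counted from the separated molecules, by 7.3 kcal/mol. The second case is a change of level: going from B3LYP-D3(BJ)/def2-SVP to M06-2X/def2-TZVP//B3LYP-D3(BJ)/def2-SVP, in electronic energy in the gas phase, raises the barrier, counted from the separated molecules, by 6.7 kcal/mol. For the third case, going from B3LYP-D3(BJ)/def2-SVP to ωB97M-V/def2-TZVP//B3LYP-D3(BJ)/def2-SVP, in electronic energy in the gas phase, raises the barrier, counted from the separated molecules, by 8.6 kcal/mol. What this case shows is limited to these levels and this saddle point. As for the barriers themselves, with the saddle point and the minima on both sides kept as optimised at B3LYP-D3(BJ)/def2-SVP, the barrier in electronic energy above the separated molecules in the gas phase comes to 24.3 kcal/mol at B3LYP-D3(BJ)/def2-SVP, 31.6 kcal/mol at B3LYP/def2-SVP, 31.0 kcal/mol at M06-2X/def2-TZVP and 32.9 kcal/mol at ωB97M-V/def2-TZVP.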